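In the reaction `CC(C)C[C:5]1=[CH:6][CH:4]=[CH:1][C@@:3]1(C)[CH:2]=O>>CC(C)C[C:5]1=[C:3](C)[C@H:1]([CH:2]=O)[CH:4]=[CH:6]1`, the ring carbon C3 carries a methyl group and a formyl group, whose carbon is C2. One neighbour of C3 in the ring, C1, bears a hydrogen; the other, C5, bears an isobutyl group. Reading across the arrow, C2-C1 forms and C2-C3 breaks, so the formyl group passes from C3 to C1, and the methyl group remains on C3. Around the ring, C3-C5 rises to a double bond, C4-C6 rises to a double bond, C1-C4 drops to a single bond and C6-C5 drops to a single bond. As drawn, from left to right, this step is a [1,5]-sigmatropic shift of an acyl group around a cyclopentadiene ring.

The saddle point and the minima on both sides were optimised at B3LYP-D3(BJ)/def2-SVP, and every other level named below is a single point on those geometries. Two questions are open. How high is the barrier for the passage of the formyl group from C3 to C1, and how far does that number differ from level to level? Does the reaction energy of the step differ in the same way? Energies are given in electronic energy at B3LYP-D3(BJ)/def2-SVP in the gas phase and a barrier is counted from the reactant at its lowest located minimum, unless something else is named.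

The reference for all that comes next is a barrier of 14.2 kcal/mol in electronic energy above the reactant at its lowest located minimum at B3LYP-D3(BJ)/def2-SVP in the gas phase. Staying with that density functional and taking the next basis set of its series, the calculation on those geometries comes to a barrier of 14.3 kcal/mol in electronic energy above the reactant at its lowest located minimum at B3LYP-D3(BJ)/def2-TZVP//B3LYP-D3(BJ)/def2-SVP in the gas phase. A second functional, in that same basis set, brings a barrier of 13.2 kcal/mol in electronic energy above the reactant at its lowest located minimum at M06-2X/def2-TZVP//B3LYP-D3(BJ)/def2-SVP in the gas phase. A third functional on that basis set gives a barrier of 15.1 kcal/mol in electronic energy above the reactant at its lowest located minimum at ωB97M-V/def2-TZVP//B3LYP-D3(BJ)/def2-SVP in the gas phase. The remaining level, with a basis set of another series, gives a barrier of 14.8 kcal/mol in electronic energy above the reactant at its lowest located minimum at ωB97X-D/6-311+G(d,p)//B3LYP-D3(BJ)/def2-SVP in the gas phase.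

Now the two ends of the path. The step comes with a -1.0 kcal/mol reaction energy in electronic energy between the reactant and the product, each at its lowest located minimum at B3LYP-D3(BJ)/def2-SVP in the gas phase. The single points, in the order used for the barriers, give a -1.8 kcal/mol reaction energy in electronic energy between the reactant and the product, each at its lowest located minimum at B3LYP-D3(BJ)/def2-TZVP//B3LYP-D3(BJ)/def2-SVP in the gas phase, then a -1.1 kcal/mol reaction energy in electronic energy between the reactant and the product, each at its lowest located minimum at M06-2X/def2-TZVP//B3LYP-D3(BJ)/def2-SVP in the gas phase. The remaining two give a -1.1 kcal/mol reaction energy in electronic energy between the reactant and the product, each at its lowest located minimum at ωB97M-V/def2-TZVP//B3LYP-D3(BJ)/def2-SVP in the gas phase and a -1.3 kcal/mol reaction energy in electronic energy between the reactant and the product, each at its lowest located minimum at ωB97X-D/6-311+G(d,p)//B3LYP-D3(BJ)/def2-SVP in the gas phase.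

How far does each single point stand from the geometry's own level for the barrier of this formyl shift? In the first case, with B3LYP-D3(BJ)/def2-SVP as the reference, B3LYP-D3(BJ)/def2-TZVP//B3LYP-D3(BJ)/def2-SVP moves the barrier, counted from the reactant at its lowest located minimum, by no more than 0.1 kcal/mol, in electronic energy in the gas phase: the two values count as about the same. In the second case, with B3LYP-D3(BJ)/def2-SVP as the reference, M06-2X/def2-TZVP//B3LYP-D3(BJ)/def2-SVP moves the barrier, counted from the reactant at its lowest located minimum, by no more than 1.0 kcal/mol, in electronic energy in the gas phase: the two values count as about the same. In the third case, with B3LYP-D3(BJ)/def2-SVP as the reference, ωB97M-V/def2-TZVP//B3LYP-D3(BJ)/def2-SVP moves the barrier, counted from the reactant at its lowest located minimum, by no more than 0.9 kcal/mol, in electronic energy in the gas phase: the two values count as about the same. In the fourth case, with B3LYP-D3(BJ)/def2-SVP as the reference, ωB97X-D/6-311+G(d,p)//B3LYP-D3(BJ)/def2-SVP moves the barrier, counted from the reactant at its lowest located minimum, by no more than 0.6 kcal/mol, in electronic energy in the gas phase: the two values count as about the same.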